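In `CS/[CH:8]=[CH:5]/[CH:3]=[CH2:6].Clc1ccccc1[CH:9]=[O:2]>>CS[C@H:8]1[CH:5]=[CH:3][CH2:6][C@H:9](c2ccccc2Cl)[O:2]1`, C8 at one end of the diene carries the methylthio group, and C6 at the other end is a bare methylene. C9 is the aldehyde carbon, and it carries a benzene ring with a chlorine ortho to it. O2 is the aldehyde oxygen. Two bonds form, C6-C9 and C8-O2, and the product is a six-membered ring that holds O2. C3-C5 rises to a double bond, while C3-C6, C5-C8 and C9-O2 drop to single bonds.

As drawn, from left to right, this step is a hetero-Diels-Alder reaction of a diene with a heterodienophile.

The forecaster reasoned that the strong carbon-oxygen pi bond of an unactivated aldehyde should make it a poor partner. It expected the ortho chlorine and the methylthio group to offset that weakness. The forecaster argued that loss of the carbonyl pi bond should make the step give out less energy than an all-carbon counterpart. It still expected a downhill step, with two pi bonds giving way to two sigma bonds.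

Now for the height of the climb. Unless the sentence names something else, read every energy as electronic energy at ωB97M-V/def2-TZVP on geometries from B3LYP-D3(BJ)/def2-SVP in the gas phase and every barrier as measured from the separated molecules. The exo saddle point, with its ring of six reacting atoms, stands at a 20.3 kcal/mol barrier above the separated molecules, in electronic energy at ωB97M-V/def2-TZVP//B3LYP-D3(BJ)/def2-SVP in the gas phase. The blind forecast of 24.0 kcal/mol for the barrier in electronic energy above the separated molecules at ωB97M-V/def2-TZVP//B3LYP-D3(BJ)/def2-SVP in the gas phase came out 3.7 kcal/mol too high.

Zero-point energy is the first correction: at B3LYP-D3(BJ)/def2-SVP in the gas phase, electronic energy with zero-point energy in place of electronic energy raises the barrier, counted from the separated molecules, by 2.0 kcal/mol. The enthalpy of activation is the heat content of the saddle point minus that of the separated molecules. For this quantity, at B3LYP-D3(BJ)/def2-SVP in the gas phase, enthalpy in place of electronic energy moves the barrier, counted from the separated molecules, by 1.0 kcal/mol: the two values count as about the same. Moving on to free energy, at B3LYP-D3(BJ)/def2-SVP in the gas phase, free energy (harmonic, 1 atm) in place of electronic energy raises the barrier, counted from the separated molecules, by 16.1 kcal/mol. Changing how the soft vibrations are handled, at B3LYP-D3(BJ)/def2-SVP in the gas phase, free energy (low modes after Grimme, 1 atm) in place of electronic energy raises the barrier, counted from the separated molecules, by 16.9 kcal/mol. The standard state comes last, with a 34.5 kcal/mol barrier above the separated molecules, in free energy (harmonic, 1 M) at ωB97M-V/def2-TZVP//B3LYP-D3(BJ)/def2-SVP in the gas phase.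

Next comes the choice of method on unchanged structures. With the saddle point and the minima on both sides kept as optimised at B3LYP-D3(BJ)/def2-SVP, the barrier in electronic energy above the separated molecules in the gas phase comes to 16.0 kcal/mol at B3LYP-D3(BJ)/def2-SVP, 25.5 kcal/mol at B3LYP/6-31G(d), 19.0 kcal/mol at M06-2X/6-311+G(d,p), 13.6 kcal/mol at PBE0-D3(BJ)/def2-SVP and 20.3 kcal/mol at ωB97M-V/def2-TZVP.

Solvent goes in last: at B3LYP-D3(BJ)/def2-SVP, in electronic energy, a conductor-like polarizable continuum model of toluene in place of the gas phase moves the barrier, counted from the separated molecules, by 0.5 kcal/mol: the two values count as about the same. For the other solvent, at B3LYP-D3(BJ)/def2-SVP, in electronic energy, a conductor-like polarizable continuum model of acetonitrile in place of the gas phase moves the barrier, counted from the separated molecules, by 0.9 kcal/mol: the two values count as about the same.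

That leaves where the step leads. The step closes with a -20.0 kcal/mol reaction energy between the minima at the two ends of the path, in electronic energy at ωB97M-V/def2-TZVP//B3LYP-D3(BJ)/def2-SVP in the gas phase. The calculation also has a -29.1 kcal/mol reaction energy between the separate, relaxed molecules of the two sides, in electronic energy at ωB97M-V/def2-TZVP//B3LYP-D3(BJ)/def2-SVP in the gas phase. The blind forecast of -17.0 kcal/mol for the reaction energy in electronic energy between the separate, relaxed molecules of the two sides at ωB97M-V/def2-TZVP//B3LYP-D3(BJ)/def2-SVP in the gas phase came out 12.1 kcal/mol too high.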